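`CO[C:7]1=[CH:6][C@H:2](Oc2ccccc2)[C:8]1=O>>CO[C:7](/[CH:6]=[CH:2]/Oc1ccccc1)=[C:8]=O`

`CO[C:7]1=[CH:6][C@@H:2](F)[C:8]1=O>>CO[C:7](/[CH:6]=[CH:2]/F)=[C:8]=O`

Read from left to right, both reactions drawn here are of one class: each is an electrocyclic ring opening of a cyclobutenone to a vinylketene.

What stays the same in both: the skeleton and the bonds that change. Each reactant is a cyclobutenone, a four-membered carbon ring holding one double bond and one ketone. Going round the ring: C7, C6, C2, C8, back to C7. C7 carries a methoxy group and is double-bonded to C6. C8 is the carbonyl carbon. C2 is the saturated ring atom, with one hydrogen and one further group.

For the phenoxy member and the fluoro member alike, C8-C2 breaks and the ring opens; nothing new gets joined. C8-C7 rises to a double bond. C6-C2 rises to a double bond. C7-C6 drops to a single bond.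

The one change is the group on C2: the phenoxy member has a phenyl ring attached through oxygen there, the fluoro member a lone fluorine. Either way the group sits directly on a reacting atom. C2 is one end of the bond that breaks.

Each product is an open-chain vinylketene. C8 is now the central ketene carbon, double-bonded to its oxygen and to C7. C7 keeps the methoxy group, and C2 ends the chain with its hydrogen and the varied group.

Two barriers that lie 1.0 kcal/mol or less apart count as too close to call; the numbers compared are electronic energies at B3LYP-D3(BJ)/def2-SVP; the zero of both barriers is the reactant at its lowest located minimum; one set of geometries, from the gas phase, serves both media.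

In the gas phase the barrier is 26.9 kcal/mol for the phenoxy member and 27.8 kcal/mol for the fluoro member; the gap, 0.9 kcal/mol, is too close to call.

The phenoxy member's barrier stands at 27.7 kcal/mol and the fluoro member's at 29.1 kcal/mol in a conductor-like polarizable continuum model of acetonitrile: the phenoxy member has the lower barrier, by 1.4 kcal/mol.

With the change of medium the phenoxy member's barrier moves by +0.8 kcal/mol and the fluoro member's by +1.3 kcal/mol; the fluoro member's barrier less the phenoxy member's makes a gap of +0.9 kcal/mol before the change and of +1.4 kcal/mol after, a move of 0.5 kcal/mol.

Across 350 counted pairs of 307 reactions in this class, 1.4 kcal/mol is the median size of a barrier's move and 0.4 kcal/mol that of a gap's; eight of ten gaps move by 0.7 kcal/mol or less; the order that is called in the gas phase, in 237 pairs, stands in the conductor-like model of acetonitrile in 213, is turned round in none and is too close to call in 24; the count takes in this pair too.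

Should a further pair of this class come up, the gap in the conductor-like model of acetonitrile is estimated as the gap in the gas phase, plus or minus 0.7 kcal/mol in eight cases of ten; a barrier by itself moves by 1.4 kcal/mol in the median, at least twice as far as a gap (0.4 kcal/mol); how true the continuum model is lies outside these numbers.

The gap of this pair moves by 0.5 kcal/mol, which lies within the 0.7 kcal/mol that covers eight cases of ten; the order of the two is too close to call in the gas phase and called in the conductor-like model of acetonitrile, with the phenoxy member the lower.

How often such an estimate holds was counted on some computed cases of the class; for further cases it may hold less often.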